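How does this azide join the chlorinated alkyne to make a ring, and how high is the barrier on the way?

That is a good question to take slowly, one structure at a time. Start at the reactant end of the path, with the two partners as drawn, `Cc1ccc(N=[N+]=[N-])cc1` and `C#CCl`. With labels on the reacting atoms, the whole step is written `Cc1ccc([N:5]=[N+:3]=[N-:6])cc1.Cl[C:7]#[CH:1]>>Cc1ccc(-[n:5]2[n:3][n:6][c:7](Cl)[cH:1]2)cc1`.

As drawn, from left to right, this step is a 1,3-dipolar cycloaddition of an azide to an alkyne.

Now go through the structures atom by atom. In the azide, N5 carries the benzene ring with its methyl group, N3 stands in the middle of the chain of three nitrogens with a formal positive charge, and N6 is the terminal nitrogen with a formal negative charge. N3-N6 is drawn as a double bond. In the alkyne, C7 carries the chlorine, C1 carries the hydrogen, and C1-C7 is drawn as a triple bond.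

Next, compare the two sides of the arrow. N5 forms a new bond to C1, and N6 forms a new bond to C7. The drawn product holds a five-membered ring of three nitrogens and two carbons. Walk around it by labels: N5 to N3, N3 to N6, N6 to C7, C7 to C1, and C1 back to N5. The chlorine stays on C7, and the benzene ring stays on N5.

For the energies along the way we turn to the calculation, and two conventions hold throughout. Energies are given in electronic energy at B3LYP-D3(BJ)/def2-SVP in the gas phase and a barrier is counted from the complex of the two partners, unless something else is named. Also, the charges are IAO charges and the bond orders are of Wiberg's kind, in the IAO basis.

Now follow the atom pairs, N5 with C1 and N6 with C7, along the path: 25% of the way along the stretch of the path in which the bonds change, the electronic energy at B3LYP-D3(BJ)/def2-SVP in the gas phase lies 20.3 kcal/mol above the complex of the two partners; N5-C1 measures 2.22 Å (bond order 0.23), N6-C7 measures 2.25 Å (0.23).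

Where does the transition state lie? The transition state comes at 29% of the stretch of the path in which the bonds change.

How high does it stand? The calculation finds a barrier that comes to 20.5 kcal/mol above the complex of the two partners, in electronic energy at B3LYP-D3(BJ)/def2-SVP in the gas phase. Beside that figure stands a barrier that comes to 24.4 kcal/mol above the complex of the two partners, in electronic energy at ωB97M-V/def2-TZVP//B3LYP-D3(BJ)/def2-SVP in the gas phase.

How far have the two forming bonds come at that point? Early or late is judged here by the bond orders: on average the two forming bonds have come 21% of their way at the transition state (early under 40%, late over 60%), which makes it early; the place on the way, in per cent of the stretch, is a second measure. The path has a single stage.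

Past the transition state, watch N5, C1, N6 and C7 once more: 73% of the way along the stretch of the path in which the bonds change, the electronic energy at B3LYP-D3(BJ)/def2-SVP in the gas phase lies 15.8 kcal/mol below the complex of the two partners; N5-C1 measures 1.76 Å (bond order 0.86), N6-C7 measures 1.65 Å (0.94).

At 73% of that stretch the path is not yet at its end: the energy there lies 54.8 kcal/mol above the minimum at the product end of the path. The whole step carries a reaction energy that comes to -70.6 kcal/mol between the minima at the two ends of the path, in electronic energy at B3LYP-D3(BJ)/def2-SVP in the gas phase.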